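`C[Si](C)(C)[N:1]=[N+:3]=[N-:9].COC(=O)OC[C:2]#[CH:8]`

Let us put the bonds on the board. N1-C8 and N9-C2 have to be made, and no bond has to break: N1, N3 and N9 stay in one chain, and C8 stays attached to C2. Here is the reaction as drawn: `C[Si](C)(C)[N:1]=[N+:3]=[N-:9].COC(=O)OC[C:2]#[CH:8]>>COC(=O)OC[c:2]1[n:9][n:3][n:1]([Si](C)(C)C)[cH:8]1`. The step drawn here, read from left to right, is a 1,3-dipolar cycloaddition of an azide to an alkyne.

We read the azide `C[Si](C)(C)[N:1]=[N+:3]=[N-:9]` from the silicon end. N1 carries the trimethylsilyl group, N3 in the middle carries the formal positive charge, and N9 at the other end carries the formal negative charge. In the alkyne `[CH:8]#[C:2]COC(=O)OC`, C8 is the terminal carbon with its hydrogen, and C2 carries the methylene group of the carbonate side chain. C2 and C8 are joined by the triple bond as drawn. N1 and N9 are the two ends of the nitrogen chain, and each of them gets a new partner: C8 for N1, C2 for N9. On the right of the arrow, `COC(=O)OC[c:2]1[cH:8][n:1]([Si](C)(C)C)[n:3][n:9]1` has a ring of five atoms, N1, N3, N9, C2 and C8. N1 still holds the silicon, C2 still holds the side chain, and C8 still holds its hydrogen.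

We need two conventions on the board. The level is B3LYP-D3(BJ)/def2-SVP in the gas phase, the energies are given in electronic energy and a barrier is counted from the complex of the two partners, unless something else is named. Also, by bond order is meant the Wiberg bond order in the IAO basis, by charge the IAO charge.

Where along the path does the transition state lie? The transition state lies at 33% of the stretch of the path in which the bonds change. At that place we look at N1 and C8, and at N9 and C2. 33% of the way along the stretch of the path in which the bonds change, the electronic energy at B3LYP-D3(BJ)/def2-SVP in the gas phase lies 24.6 kcal/mol above the complex of the two partners; N1-C8 measures 2.12 Å (bond order 0.32), N9-C2 measures 2.19 Å (0.29).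

How high is that saddle point? The calculation gives a barrier of 24.6 kcal/mol in electronic energy above the complex of the two partners at B3LYP-D3(BJ)/def2-SVP in the gas phase. Beside it we write a barrier of 26.3 kcal/mol in electronic energy above the complex of the two partners at ωB97M-V/def2-TZVP//B3LYP-D3(BJ)/def2-SVP in the gas phase.

How far have the forming bonds come there? The two forming bonds have made 24% of their change in bond order at the transition state, on average: by that measure (under 40% early, over 60% late) it is early; where it lies on the way, in per cent of the stretch, is another measure.

Do N1-C8 and N9-C2 change together or one after the other? Along the path N1-C8 and N9-C2 change together. N1-C8 has made half of its change by 54% of the stretch of the path in which the bonds change, and N9-C2 has made half of its change by 57% of that stretch. The path has a single stage.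

Next we keep our eyes on N1-C8 and N9-C2. 74% of the way along the stretch of the path in which the bonds change, the electronic energy at B3LYP-D3(BJ)/def2-SVP in the gas phase lies 7.0 kcal/mol below the complex of the two partners; N1-C8 measures 1.68 Å (bond order 0.92), N9-C2 measures 1.72 Å (0.91). From the point at 74% of that stretch the energy has 52.3 kcal/mol yet to fall to the minimum at the product end of the path. Over the whole step we write down a reaction energy that comes to -59.3 kcal/mol in electronic energy between the minima at the two ends of the path at B3LYP-D3(BJ)/def2-SVP in the gas phase.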